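Which bonds change in this dienylketene, and how far does the barrier of its ring closure differ between two kinds of calculation? As drawn in `CC(C)C[C:6](/[CH:4]=[CH:8]\[CH:5]=[CH2:2])=[C:7]=O>>CC(C)C[C:6]1=[CH:4][CH:8]=[CH:5][CH2:2][C:7]1=O`, the ketene carbon C7 bears only its oxygen and C6, and C6 carries an isobutyl group besides the dienyl chain. That chain runs from C6 through C4, C8 and C5 to C2, a methylene end with two hydrogens, and its double bonds are C4-C8, with C6 and C5 cis across it, and C5-C2. As drawn, from left to right, this step is a six-electron ring closure of a dienylketene to a cyclohexa-2,4-dienone. The one new bond is C7-C2, which closes the six-membered ring of `CC(C)C[C:6]1=[CH:4][CH:8]=[CH:5][CH2:2][C:7]1=O`, in which C7 is a ketone carbon flanked by the methylene C2 and by C6, the ring carbon with the isobutyl group. C7-C6 drops to a single bond. C4-C8 drops to a single bond, and C5-C2 drops to a single bond. C6-C4 rises to a double bond, and C8-C5 rises to a double bond. Gas phase, electronic energies, barriers from the reactant at its lowest located minimum; the geometries come from B3LYP-D3(BJ)/def2-SVP. Between B3LYP-D3(BJ)/def2-SVP and B3LYP-D3(BJ)/def2-TZVP this step's barrier moves by +1.1 kcal/mol: from 10.4 kcal/mol to 11.5 kcal/mol. Of its class 115 steps are computed alike: for them that move has a median of +1.3 kcal/mol, and eight of ten lie between +0.9 kcal/mol and +1.8 kcal/mol: this step lies inside that span. Take the barrier at B3LYP-D3(BJ)/def2-SVP of a next step computed alike and add the median of its class; the barrier at B3LYP-D3(BJ)/def2-TZVP should lie within 0.5 kcal/mol of that: the sum lay that near in eight of ten or more of the steps counted. Left as it stands, this step's 10.4 kcal/mol at B3LYP-D3(BJ)/def2-SVP lies 1.1 kcal/mol from its barrier at B3LYP-D3(BJ)/def2-TZVP; the class's median added gives a sum of 11.7 kcal/mol, 0.2 kcal/mol away: within the allowance. This step belongs to the 115 steps counted.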